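The bonds at stake in `O=[C:2]=[CH:3]Cl.CC(C)OC[CH:8]=[O:1]>>CC(C)OC[C@@H:8]1[C@@H:3](Cl)[C:2](=O)[O:1]1` are C3-C8 and C2-O1, which form, and C3-C2 and C8-O1, which drop to a single bond. Four bonds change in this one step, and no atom leaves.

What are the two partners? The ketene `O=[C:2]=[CH:3]Cl` has a chain of three atoms joined by double bonds: the terminal oxygen, C2 and C3. C3 carries one chlorine and one hydrogen. The aldehyde `CC(C)OC[CH:8]=[O:1]` has C8 doubly bonded to O1. C8 also carries one hydrogen and a methylene group, and that methylene group is joined to an ether oxygen and through it to an isopropyl group.

Which atom goes to which? O1 of the aldehyde goes to C2, the ketene carbon that stands next to the terminal oxygen. C8 goes to C3, the ketene carbon with the chlorine.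

What does this make? The product `CC(C)OC[C@H:8]1[O:1][C:2](=O)[C@@H:3]1Cl` is a lactone with a four-membered ring. Read around the ring, its atoms are O1, C2, C3 and C8, two from each partner. C3 and C8 are both stereocentres as drawn.

How does each atom's surroundings change? C2 goes from two neighbours to three, and O1 from one neighbour to two. C3 and C8 each go from three neighbours to four.

Which groups stand outside the change? The terminal oxygen stays on C2 as the lactone carbonyl oxygen. The chlorine and the hydrogen stay on C3. The hydrogen and the isopropyl ether chain stay on C8.

How high is the saddle point that links these structures?

Each number in a solvent rests on single points at the gas-phase geometries, in electronic energy at B3LYP-D3(BJ)/def2-SVP, and is set against the gas phase; the barrier is counted from the complex of the two partners; up to 0.5 kcal/mol counts as about the same. The calculation gives this step a barrier of 19.3 kcal/mol in the gas phase. With the conductor-like model, acetonitrile lowers the barrier by 2.0 kcal/mol; toluene lowers it by 1.0 kcal/mol. With SMD, acetonitrile lowers the barrier by 2.7 kcal/mol; toluene lowers it by 1.4 kcal/mol. The two continuum models part most for acetonitrile: SMD gives a barrier 0.7 kcal/mol lower than the conductor-like model.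

Charges are IAO charges. The labelled atoms are C2 and C3 of the ketene and C8 and O1 of the aldehyde, and the bonds changing at them are C3-C8 and C2-O1, which form, and C3-C2 and C8-O1, which drop to a single bond. Signs aside, the labelled atoms bear about as much charge at the transition state as at the reactant end of the path. Take 100 steps computed alike whose labelled atoms bear about as much charge, signs aside, at the transition state: acetonitrile in the conductor-like model lowers the barrier in 48 of them, leaves it about the same in 35 and raises it in 17; this step is among the 48 with the lower barrier; in SMD acetonitrile lowers this step's barrier.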